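How high is the barrier of this step, if one saddle point can be quoted as several numbers?

Start with the groups on the reacting atoms in `C/[N+:8]([O-:2])=[CH:9]/C1CC1.C[C:6]#[C:5]CC#N>>C[N:8]1[O:2][C:5](CC#N)=[C:6](C)[C@@H:9]1C1CC1`. On the nitrone, N8 bears a methyl group and O2, and C9 bears a cyclopropyl group. On the alkyne, C6 bears a methyl group and C5 bears a cyanomethyl group. As drawn, from left to right, this step is a 1,3-dipolar cycloaddition of a nitrone to an alkyne. C9-C6 and O2-C5 form, C9-N8 drops to a single bond, and C6-C5 drops to a double bond. The ring of the product holds five atoms.

The forecaster judged the alkyne to be internal and unactivated. The forecaster reasoned that the cyano group would exert only a weak pull on C5. It thought the cyclopropyl group would add only slightly to the climb. The forecaster pictured the alkyne having to bend on the way up. The forecaster judged the second pi bond of the alkyne to be weak, and it expected a strongly downhill step.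

So how high is the climb? Unless something else is named, an energy here is an electronic energy at ωB97M-V/def2-TZVP on geometries from B3LYP-D3(BJ)/def2-SVP in the gas phase and a barrier is counted from the separated molecules. The calculation gives a 12.8 kcal/mol barrier in electronic energy above the separated molecules at ωB97M-V/def2-TZVP//B3LYP-D3(BJ)/def2-SVP in the gas phase. On the climb itself, the blind forecast of 17.0 kcal/mol for the barrier in electronic energy above the separated molecules at ωB97M-V/def2-TZVP//B3LYP-D3(BJ)/def2-SVP in the gas phase turned out 4.2 kcal/mol too high.

Now go through the kinds of energy. Zero-point energy comes first, with a 13.9 kcal/mol barrier in electronic energy with zero-point energy above the separated molecules at ωB97M-V/def2-TZVP//B3LYP-D3(BJ)/def2-SVP in the gas phase. The enthalpy of activation is the heat content of the saddle point minus that of the starting molecules at constant pressure. Next comes a 13.3 kcal/mol barrier in enthalpy above the separated molecules at ωB97M-V/def2-TZVP//B3LYP-D3(BJ)/def2-SVP in the gas phase. Turning to free energy, the harmonic treatment yields a 27.6 kcal/mol barrier in free energy (harmonic, 1 atm) above the separated molecules at ωB97M-V/def2-TZVP//B3LYP-D3(BJ)/def2-SVP in the gas phase. Treating the low modes after Grimme yields a 27.8 kcal/mol barrier in free energy (low modes after Grimme, 1 atm) above the separated molecules at ωB97M-V/def2-TZVP//B3LYP-D3(BJ)/def2-SVP in the gas phase. A change of standard state brings a 25.8 kcal/mol barrier in free energy (harmonic, 1 M) above the separated molecules at ωB97M-V/def2-TZVP//B3LYP-D3(BJ)/def2-SVP in the gas phase and a 25.9 kcal/mol barrier in free energy (low modes after Grimme, 1 M) above the separated molecules at ωB97M-V/def2-TZVP//B3LYP-D3(BJ)/def2-SVP in the gas phase.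

So far every count began at the separated molecules. The two partners can also form a complex, and the count can begin there. With that zero, the calculation finds a 20.4 kcal/mol barrier in electronic energy above the complex of the two partners at ωB97M-V/def2-TZVP//B3LYP-D3(BJ)/def2-SVP in the gas phase. The same zero brings a 25.1 kcal/mol barrier in free energy (harmonic, 1 M) above the complex of the two partners at ωB97M-V/def2-TZVP//B3LYP-D3(BJ)/def2-SVP in the gas phase. How far apart do the two zeros lie? Counted from the complex of the two partners the barrier in electronic energy at B3LYP-D3(BJ)/def2-SVP in the gas phase is 10.3 kcal/mol higher than counted from the separated molecules. One caution: in a basis of this size each partner borrows the other's basis functions once the two are close, which lowers the complex and the transition state by a few kcal/mol against the separated molecules (basis-set superposition).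

That leaves the place where the step leads. The separated molecules show a reaction energy of -50.0 kcal/mol in electronic energy between the separate, relaxed molecules of the two sides at ωB97M-V/def2-TZVP//B3LYP-D3(BJ)/def2-SVP in the gas phase. The blind forecast of -45.0 kcal/mol for the reaction energy in electronic energy between the separate, relaxed molecules of the two sides at ωB97M-V/def2-TZVP//B3LYP-D3(BJ)/def2-SVP in the gas phase turned out 5.0 kcal/mol too high. The path shows a reaction energy of -41.7 kcal/mol in electronic energy between the minima at the two ends of the path at ωB97M-V/def2-TZVP//B3LYP-D3(BJ)/def2-SVP in the gas phase. The second method yields a reaction energy of -37.6 kcal/mol in electronic energy between the minima at the two ends of the path at B3LYP-D3(BJ)/def2-SVP in the gas phase.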